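Let us begin with what the forecaster had in front of it. It saw the two structures, the bonds that change, the level and the medium. It saw no number of the calculation, and neither a length nor an energy nor a charge came with the drawing. So we put on the board what it had: `FC(F)[CH2:4][OH:5].CC/[CH:9]=[N:6]/c1ccccc1>>FC(F)[CH:4]=[O:5].CC[CH2:9][NH:6]c1ccccc1`.

As drawn, from left to right, this step is an uncatalysed transfer of two hydrogens from an alcohol to an imine.

Partner A is `[OH:5][CH2:4]C(F)F`, which bears H4, C4, O5 and H5, and partner B is `CC/[CH:9]=[N:6]/c1ccccc1`, which bears N6 and C9.

Let us read the drawing slowly. C4 carries H4, a second hydrogen, O5 and the difluoromethyl group, and O5 carries H5. C9 carries an ethyl group and one hydrogen and is double-bonded to N6, and N6 carries the phenyl ring. Two bonds form, H4-C9 and H5-N6, and two break, H4-C4 and O5-H5. On the drawn product side C4-O5 rises to a double bond and C9-N6 drops to a single bond.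

Now the reasoning from those structures. The forecaster reasoned that the difluoromethyl group would pull electron density away from C4 and make H4 a poorer hydride donor. It thought that the same group would make H5 more acidic and ease the proton transfer. The forecaster argued that the phenyl ring should help C9 accept the hydride, and that it should lower the basicity of N6. The forecaster reasoned that a carbon-hydrogen bond would have to break with no catalyst to help; it guessed its barrier from that. The forecaster judged that the fluorines would destabilise the aldehyde and that the amine would be a comfortable product. It concluded that the step would be close to thermoneutral and that the transition state would be central. The forecaster reasoned that the proton transfer would be the easier event and that it would run somewhat ahead of the hydride transfer. It expected O5-H5 to be moderately stretched and H5-N6 to be partly formed at the transition state.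

With that on the left of the board, we turn to the calculation on the right. The level is ωB97M-V/def2-TZVP//B3LYP-D3(BJ)/def2-SVP in the gas phase, the energies are given in enthalpy and a barrier is counted from the separated molecules, unless something else is named.

We begin with the separated molecules and their frontier orbitals. Partner A has the HOMO of partner A at -7.9 eV at B3LYP-D3(BJ)/def2-SVP and the LUMO of partner A at 0.9 eV at B3LYP-D3(BJ)/def2-SVP. Partner B has the HOMO of partner B at -6.2 eV at B3LYP-D3(BJ)/def2-SVP and the LUMO of partner B at -1.0 eV at B3LYP-D3(BJ)/def2-SVP. The gap from the HOMO of partner A to the LUMO of partner B at B3LYP-D3(BJ)/def2-SVP, 7.0 eV, and the gap from the HOMO of partner B to the LUMO of partner A at B3LYP-D3(BJ)/def2-SVP, 7.1 eV, are about the same.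

How high is the climb? The calculation gives a barrier of 26.4 kcal/mol at ωB97M-V/def2-TZVP//B3LYP-D3(BJ)/def2-SVP in the gas phase, in enthalpy, above the separated molecules. The blind forecast of 36.0 kcal/mol for the barrier in enthalpy above the separated molecules at ωB97M-V/def2-TZVP//B3LYP-D3(BJ)/def2-SVP in the gas phase lies 9.6 kcal/mol over the calculated value.

For the overall step we write down a 1.6 kcal/mol reaction energy at ωB97M-V/def2-TZVP//B3LYP-D3(BJ)/def2-SVP in the gas phase, in enthalpy, between the separate, relaxed molecules of the two sides.

Now the geometry of the saddle point, beginning with the hydrogen on oxygen. The alcohol has O5-H5 at 0.99 Å at the reactant end of the path, and the optimised saddle point has O5-H5 at 1.45 Å at the transition state. The forecast of 1.15 Å for O5-H5 is 0.30 Å shorter than the calculated value.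

That hydrogen is bound for nitrogen, so we look there next. The amine has H5-N6 at 1.02 Å at the product end of the path, and the saddle point has H5-N6 at 1.11 Å at the transition state. The forecast of 1.30 Å for H5-N6 is 0.19 Å longer than the calculated value.

The other hydrogen travels between two carbons. For it the alcohol has H4-C4 at 1.11 Å at the reactant end of the path, and the saddle point has H4-C4 at 1.26 Å at the transition state. The amine has H4-C9 at 1.11 Å at the product end of the path, and the saddle point has H4-C9 at 1.53 Å at the transition state.

What is moving as the system crosses the top? The saddle point carries a single imaginary frequency of 816i cm-1. O5-H5 makes up 36% of the stretching of the four forming and breaking bonds in the imaginary mode, and H4-C9 makes up 32% of the stretching of the four forming and breaking bonds in the imaginary mode. H4-C4 makes up 22% of the stretching of the four forming and breaking bonds in the imaginary mode, and H5-N6 makes up 10% of the stretching of the four forming and breaking bonds in the imaginary mode.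

Lengths alone leave us short of a view of the bonding, so we add a second measure. By bond order is meant the Wiberg bond order in the IAO basis, by charge the IAO charge, at B3LYP-D3(BJ)/def2-SVP.

The bonds that break show H4-C4 with a bond order of 0.59 at the transition state and O5-H5 with a bond order of 0.23. The bonds that form show H4-C9 with a bond order of 0.32 and H5-N6 with a bond order of 0.66. The saddle point also has C4-O5 with a bond order of 1.31 and C9-N6 with a bond order of 1.37.

We ask next about charge between the molecules. Partner A has taken up 0.08 e of charge at the transition state, and partner B has given up 0.08 e of charge at the transition state.

How far has each bond come? O5-H5 has covered 70% of the way to its product bond order at the transition state, and H5-N6 has covered 70% of the way to its product bond order. H4-C4 has covered 36% of the way to its product bond order, and H4-C9 has covered 34% of the way to its product bond order. At the transition state, H4-C4 and H4-C9 are about equally far along. Along the path H4-C4 lags behind O5-H5, and along the path H4-C4 lags behind H5-N6. Along the path the bonds change in one stage. The four forming and breaking bonds have made 53% of their change in bond order on average at the transition state.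

And the place of the transition state on the path? The blind forecast that the transition state would be central holds: the transition state is central.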